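The reaction as drawn, `CC(C)c1ccc([C:6]2=[CH:1][C:2](=[O:9])[C:4](=[O:8])[O:10]2)cc1>>CC(C)c1ccc([C:6]([CH:1]=[C:2]=[O:9])=[O:10])cc1.[C-:4]#[O+:8]`, starts from a five-membered ring of one oxygen and four carbons. C6 carries the aryl group, a benzene ring with an isopropyl group at the para position, and it is also bonded to the ring oxygen O10. Its other ring neighbour is C1, the one carbon of the five-membered ring that carries a hydrogen, joined to C6 by that ring's carbon-carbon double bond. Next to C1 stands C2, which bears the ketone oxygen O9. C4 closes the ring between C2 and O10 and bears O8: C4, O8 and O10 form the ester group of the ring, and the two carbonyl carbons C2 and C4 stand side by side.

On the product side the ring is gone. Carbon monoxide consists of C4 and O8 alone, so two bonds break, O10-C4 and C4-C2. The other product is an open chain that keeps the aryl group on C6. In that chain O10 is a ketone oxygen on C6, and C1 links this carbonyl carbon to C2, which now has double bonds to both C1 and O9, a ketene end. Reading across the arrow, O10-C6 rises to a double bond, C1-C6 drops to a single bond and C2-C1 rises to a double bond. The hydrogen stays on C1, and no bond of the aryl group is drawn differently. One molecule enters and two leave. The drawing gives the two ends of the step, and the height of the saddle point between them is a question for the calculation.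

Energies are electronic, at B3LYP-D3(BJ)/def2-SVP; the barrier is counted from the minimum at the reactant end of the path; each number in a solvent rests on single points at the gas-phase geometries and is set against the gas phase; 0.5 kcal/mol or less counts as about the same. For the step from the ring to the two products, the calculation arrives at a barrier of 28.8 kcal/mol in the gas phase. In the conductor-like model acetonitrile raises the barrier by 3.5 kcal/mol and toluene raises it by 1.9 kcal/mol. In SMD acetonitrile raises the barrier by 4.7 kcal/mol and toluene raises it by 3.0 kcal/mol. The two continuum models part most for acetonitrile: SMD gives a barrier 1.2 kcal/mol higher than the conductor-like model. Charges are IAO charges. The labelled atoms are the ring atoms C6, C1, C2, C4 and O10 and the carbonyl oxygens O8 and O9: O10-C4 and C4-C2 break, O10-C6 and C2-C1 rise to double bonds, C1-C6 drops to a single bond, C4-O8 becomes the bond of carbon monoxide, and C2-O9 becomes the carbon-oxygen bond of the ketene end. The labelled atoms bear about as much charge, whatever its sign, at the transition state as at the reactant end of the path. Take 100 steps computed alike whose labelled atoms bear about as much charge, signs aside, at the transition state: acetonitrile in the conductor-like model lowers the barrier in 46 of them, leaves it about the same in 36 and raises it in 18; this step is among the 18 with the higher barrier; in SMD acetonitrile raises this step's barrier.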